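The forecaster could see the structures, the bonds that change, the level and the medium, and it could see no calculated energy or length. The drawing was this: `c1(ccc(C)c[c:4]1[O-:9])-c1oc(nn1)SCc1cccc(Cl)c1.[CH3:5][Br:6]>>S(Cc1cc(ccc1)Cl)c1oc(nn1)-c1[c:4]([O:9][CH3:5])cc(cc1)C.[Br-:6]`.

The change drawn is a substitution of halide by an aryloxide.

The substrate is the anion on the left, and the bromomethane is its partner. In the substrate O9 carries the negative charge and sits on the ring carbon C4. The carbon next to C4 bears a five-membered ring made of two carbons, two nitrogens and one oxygen. In the bromomethane, C5 is the methyl carbon and Br6 is the bromine on it. O9-C5 forms and C5-Br6 breaks.

The forecaster pictured O9 attacking C5 from the side opposite bromine. It reasoned that the methyl carbon offered an open target. The forecaster thought that the negative charge was spread over the benzene ring and on into the attached five-membered ring. It reasoned that this charge would have to gather on O9 for the attack, and that this would cost energy. The forecaster judged this anion to be a weaker attacker than a simple alkoxide. It assumed that electrostatic attraction would hold the two partners together before reaction, and that this would add to the barrier. The forecaster expected bromide to be a good leaving group. It thought that the transition state would have a clearly stretched carbon-bromine bond, and that the forming oxygen-carbon bond would be clearly longer than in the product.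

Now for the calculated side of the matter. The geometries and energies rest on the neural network potential OrbMol v2. For all the numbers that come next, gas-phase electronic energy is meant, measured from the complex of both partners, except where stated.

How high is the climb? The calculation arrives at a barrier that comes to 13.9 kcal/mol. The blind forecast of 14.0 kcal/mol for the barrier turned out 0.1 kcal/mol too high. The barrier rests on a single initial conformer.

Next comes the shape of the saddle point. The three reacting atoms come with O9-C5-Br6 at 177° at the saddle point. For the bonds, the charges and the Wiberg bond orders come from GFN2-xTB. The new bond comes out with an O9-C5 bond order of 0.34 at the transition state, and the old one with a C5-Br6 bond order of 0.57. The ring carbon's link to the oxygen appears with a C4-O9 bond order of 1.34.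

Then the distances, beginning with the new bond. The product has O9-C5 at 1.43 Å at the path's product end, and the optimised saddle point shows O9-C5 at 2.00 Å at the saddle point. The guess of 2.00 Å for O9-C5 came out right to the printed digit.

The bond to bromine comes with a C5-Br6 separation of 1.96 Å at the path's start, against C5-Br6 measuring 2.37 Å at the saddle point. The guess of 2.29 Å for C5-Br6 lay 0.08 Å too short. The potential was built to copy ωB97M-V with def2-TZVPD.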